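Question: for the step below, what is "the barrier", and how does that number depend on the kind of energy, the level of theory and the medium?

In `C[C:5](c1c(F)c(F)c(F)c(F)c1F)=[CH2:7].C[C:8](=[O:10])[O:2][OH:1]>>C[C@:5]1(c2c(F)c(F)c(F)c(F)c2F)[CH2:7][O:1]1.C[C:8]([OH:10])=[O:2]`, the alkene carbon C5 carries a methyl group and a pentafluorophenyl ring, and its partner C7 is a methylene end. In the other reactant, O1 carries H1 and is bonded to O2; O2 is bonded to C8, which also holds a methyl group and the carbonyl oxygen O10. The step drawn here, read from left to right, is an epoxidation of an alkene by a peracid (the Prilezhaev reaction).

Reading the two sides of the drawing, C7-O1 and C5-O1 form, O1-O2 and O1-H1 break, and H1-O10 forms. C7-C5 drops to a single bond, C8-O10 drops to a single bond, and O2-C8 rises to a double bond. The product `C[C@]1(c2c(F)c(F)c(F)c(F)c2F)CO1` holds a three-membered ring, and the second product is `CC(=O)O`.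

How high is the saddle point between these two ends, and which number may carry the name of barrier? The level is ωB97M-V/def2-TZVP//B3LYP-D3(BJ)/def2-SVP in the gas phase and the energies are given in electronic energy, unless something else is named; a barrier is counted from the separated molecules. On that footing the calculation finds a 24.5 kcal/mol barrier in electronic energy above the separated molecules at ωB97M-V/def2-TZVP//B3LYP-D3(BJ)/def2-SVP in the gas phase.

What happens from one kind of energy to the next? The same saddle point has a 24.2 kcal/mol barrier in electronic energy with zero-point energy above the separated molecules at ωB97M-V/def2-TZVP//B3LYP-D3(BJ)/def2-SVP in the gas phase. Enthalpy comes next, with a 24.3 kcal/mol barrier in enthalpy above the separated molecules at ωB97M-V/def2-TZVP//B3LYP-D3(BJ)/def2-SVP in the gas phase. The harmonic treatment then brings a 35.3 kcal/mol barrier in free energy (harmonic, 1 atm) above the separated molecules at ωB97M-V/def2-TZVP//B3LYP-D3(BJ)/def2-SVP in the gas phase. At the geometry's own level, going from electronic energy to free energy (harmonic, 1 atm) at B3LYP-D3(BJ)/def2-SVP in the gas phase raises the barrier, counted from the separated molecules, by 10.8 kcal/mol. The treatment of the low modes is a further choice, and it leads to a 37.1 kcal/mol barrier in free energy (low modes after Grimme, 1 atm) above the separated molecules at ωB97M-V/def2-TZVP//B3LYP-D3(BJ)/def2-SVP in the gas phase.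

The standard state of a free energy for dissolved molecules is the reference concentration to which every species is referred. With that reference, the harmonic treatment leads to a 33.4 kcal/mol barrier in free energy (harmonic, 1 M) above the separated molecules at ωB97M-V/def2-TZVP//B3LYP-D3(BJ)/def2-SVP in the gas phase. The low-mode treatment leads to a 35.2 kcal/mol barrier in free energy (low modes after Grimme, 1 M) above the separated molecules at ωB97M-V/def2-TZVP//B3LYP-D3(BJ)/def2-SVP in the gas phase.

What does the level of theory do on unchanged geometries? Set side by side, the barrier in electronic energy above the separated molecules in the gas phase, always with the saddle point and the minima on both sides as optimised at B3LYP-D3(BJ)/def2-SVP, comes to 12.5 kcal/mol at B3LYP-D3(BJ)/def2-SVP, 16.0 kcal/mol at B3LYP/6-31G(d), 11.1 kcal/mol at B3LYP-D3(BJ)/6-31G(d), 26.4 kcal/mol at M06-2X/6-31G(d) and 24.5 kcal/mol at ωB97M-V/def2-TZVP. Taking the geometry's own level as the reference, in electronic energy in the gas phase, the change from B3LYP-D3(BJ)/def2-SVP to B3LYP/6-31G(d)//B3LYP-D3(BJ)/def2-SVP raises the barrier, counted from the separated molecules, by 3.5 kcal/mol. In the next comparison, in electronic energy in the gas phase, the change from B3LYP-D3(BJ)/def2-SVP to B3LYP-D3(BJ)/6-31G(d)//B3LYP-D3(BJ)/def2-SVP lowers the barrier, counted from the separated molecules, by 1.4 kcal/mol. In the third, in electronic energy in the gas phase, the change from B3LYP-D3(BJ)/def2-SVP to M06-2X/6-31G(d)//B3LYP-D3(BJ)/def2-SVP raises the barrier, counted from the separated molecules, by 13.9 kcal/mol.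

The medium comes last, treated with four continuum models. In the first of them, going from the gas phase to a conductor-like polarizable continuum model of acetonitrile at B3LYP-D3(BJ)/def2-SVP, in electronic energy, lowers the barrier, counted from the separated molecules, by 1.8 kcal/mol. In the second, going from the gas phase to the SMD (solvation model based on density) continuum model of acetonitrile at B3LYP-D3(BJ)/def2-SVP, in electronic energy, moves the barrier, counted from the separated molecules, by 0.9 kcal/mol, which counts as about the same. In the third, going from the gas phase to a conductor-like polarizable continuum model of toluene at B3LYP-D3(BJ)/def2-SVP, in electronic energy, moves the barrier, counted from the separated molecules, by 0.8 kcal/mol, which counts as about the same. In the fourth, going from the gas phase to the SMD (solvation model based on density) continuum model of toluene at B3LYP-D3(BJ)/def2-SVP, in electronic energy, moves the barrier, counted from the separated molecules, by 0.0 kcal/mol, which counts as about the same.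

Where does the step lead? The step has a reaction energy in electronic energy between the minima at the two ends of the path at B3LYP-D3(BJ)/def2-SVP in the gas phase that comes to -50.3 kcal/mol. It also has a reaction energy in electronic energy between the minima at the two ends of the path at ωB97M-V/def2-TZVP//B3LYP-D3(BJ)/def2-SVP in the gas phase that comes to -52.4 kcal/mol.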